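`CC(C)(C)[SiH2:2][O:1]/[CH:9]=[CH:4]\[C:5](C)=[O:8]`

On the left, Si2 carries a tert-butyl group and two hydrogens and is bonded to O1, while C5, next to the other oxygen, O8, carries a methyl group: `CC(C)(C)[SiH2:2][O:1]/[CH:9]=[CH:4]\[C:5](C)=[O:8]>>CC(C)(C)[SiH2:2][O:8]/[C:5](C)=[CH:4]\[CH:9]=[O:1]`. As drawn, from left to right, this step is a 1,5-shift of a silyl group between the two oxygens of a silyl enol ether of a 1,3-dicarbonyl compound. The reactant is a silyl enol ether at O1: O1 sits on C9, C9 is double-bonded to C4, and C4 is joined to C5, a ketone carbon double-bonded to O8. C9 and C4 each carry one hydrogen. O8-Si2 forms and O1-Si2 breaks: Si2 passes from O1 to O8. Along the carbon chain, C5-C4 rises to a double bond and C4-C9 drops to a single bond. At the two oxygen ends, C9-O1 rises to a double bond and O8-C5 drops to a single bond. The product is a silyl enol ether at O8, and C9 has become an aldehyde carbon. Every barrier is taken from the reactant at its lowest located minimum; the level is B3LYP-D3(BJ)/def2-SVP throughout, and the kind of energy is electronic; every structure stays as optimised in the gas phase; a solvent model changes the energy alone. For this step a barrier of 3.4 kcal/mol in a conductor-like polarizable continuum model of acetonitrile stands beside one of 3.2 kcal/mol in the SMD (solvation model based on density) continuum model of acetonitrile, and the shift is -0.2 kcal/mol. Taking the 171 counted steps of the class together, this change of model moves the barrier by -0.2 kcal/mol in the median; -0.3 kcal/mol to -0.2 kcal/mol covers eight of ten steps; this step belongs to those counted and lies at the upper edge of that span. As for a further step of this class, the estimate of the barrier in the SMD model of acetonitrile is the value in the conductor-like model of acetonitrile less 0.2 kcal/mol, plus or minus 0.1 kcal/mol, the span's greatest distance from the median; the margin is as wide as the shift scatters in the class and says nothing of a model's accuracy. Put to this step, the rule gives 3.4 kcal/mol less 0.2 kcal/mol, or 3.2 kcal/mol: to the tenth the barrier computed in the SMD model of acetonitrile; the barrier in the conductor-like model of acetonitrile, left as it is, lies 0.2 kcal/mol from the value computed in the SMD model of acetonitrile.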